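How far along its path does the saddle point of this step lie, and how does that position stand among the steps of its class?

As drawn in `Br[C:2]#[N+:9][O-:5].CC(C)(C)C(=O)[CH:7]=[CH2:8]>>CC(C)(C)C(=O)[C@@H:7]1[O:5][N:9]=[C:2](Br)[CH2:8]1`, a bromine atom sits directly on C2, and the only other neighbour of C2 is N9, joined to it by a triple bond. On the other molecule, C7 carries one hydrogen and a carbonyl group, and the carbonyl carbon in turn bears a tert-butyl group, whose central carbon holds three methyl groups. C8 is a methylene end with two hydrogens and no other substituent. The two reactants are the nitrile oxide `[O-:5][N+:9]#[C:2]Br`, with the chain of C2, N9 and O5, and the ketone `[CH2:8]=[CH:7]C(=O)C(C)(C)C`, whose vinyl group holds C7 and C8. In the nitrile oxide, N9 has a formal positive charge and O5 a formal negative charge. The product is `CC(C)(C)C(=O)[C@H]1CC(Br)=NO1`.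

The step drawn here, read from left to right, is a 1,3-dipolar cycloaddition of a nitrile oxide to an alkene.

The two ends of the chain of three atoms meet the two carbons of the alkene. C2-C8 forms between the carbon that bears bromine and the methylene end. O5-C7 forms between the oxygen and the carbon that bears the carbonyl group. Two bonds form, and none breaks as drawn. C8-C7 drops to a single bond. C2-N9, a triple bond in the reactant, is drawn as a double bond in the product, and the product carries no formal charges.

The drawn product holds a ring of five atoms: O5, N9, C2, C8 and C7. Within that ring, C2 still bears the bromine atom, and C8 is a methylene group between C2 and C7. C7 is a stereocentre that bears its hydrogen and the carbonyl group, and it is bonded to O5 in the ring. The tert-butyl group and the carbonyl group stand outside the ring. In the transition state the carbonyl group is s-cis to the reacting double bond, and the reacting atoms form a ring of five atoms.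

A bond's progress is the share made of its change in Wiberg bond order from end to end of the path; the energies, electronic, in the gas phase, at B3LYP-D3(BJ)/def2-SVP, count from the complex of the two partners. 8.9 kcal/mol is the barrier, -42.9 kcal/mol the reaction energy. The saddle point in numbers: C2-C8 2.24 Å (bond order 0.26) and O5-C7 2.50 Å (bond order 0.15). On the mean the two forming bonds have come 21% of their way at the saddle point; the 1,461 steps of its class computed alike show a median of 26%, eight of ten between 21% and 31%: this step lies at the lower edge of that span. These steps split at their median reaction energy, -34.6 kcal/mol: the more downhill half has its saddle points at a median of 24%, the other half at 29%: in this class the bonds have come less far at the saddle points of the more downhill steps; this step is of the more downhill half. Its class beside two others computed alike, in the order of their median reaction energies; each gives that median and the median of how far the bonds have come at the saddle points: this step's own class, 1,461 steps: -34.6 kcal/mol, 26%; 299 steps of the kind a 1,3-dipolar cycloaddition of a sulfine (a thiocarbonyl oxide) to an alkene: -30.6 kcal/mol, 37%; 42 steps of the kind a Chugaev elimination: +2.6 kcal/mol, 45%. For steps of this kind the more reliable ωB97M-V/def2-TZVP puts the reaction energy about 10 kcal/mol lower than B3LYP-D3(BJ)/def2-SVP does, which would make it about -53 kcal/mol for this step. At ωB97M-V/def2-TZVP the median reaction energy for this step's class would be about -45 kcal/mol in place of -34.6 kcal/mol. At ωB97M-V/def2-TZVP the median reaction energy for the 1,3-dipolar cycloaddition of a sulfine to an alkene would be about -27 kcal/mol in place of -30.6 kcal/mol.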